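Read from the labels of `C1CC[C:7](=[CH2:1])[C:6](=[CH2:2])C1.C=C[CH:8]=[O:4]>>C=C[C@@H:8]1[CH2:2][C:6]2=[C:7](CCCC2)[CH2:1][O:4]1`, the bonds to be made are C2-C8 and C1-O4; no connection between atoms is broken, and four further bonds change their order as drawn. The step drawn here, read from left to right, is a hetero-Diels-Alder reaction of a diene with a heterodienophile. The diene `[CH2:2]=[C:6]1CCCC[C:7]1=[CH2:1]` is a six-membered carbocycle whose adjacent ring atoms C6 and C7 each carry an exocyclic methylene end: C2 on C6 and C1 on C7. Four ring methylene groups complete the carbocycle between C6 and C7, and none of them bears a label in the reaction. The heterodienophile `C=C[CH:8]=[O:4]` is propenal. Its aldehyde carbon C8 carries one hydrogen, a double bond to O4 and a vinyl group, whose two carbons bear no label and whose double bond stands on both sides of the arrow. The methylene end C2 meets the aldehyde carbon C8, and the methylene end C1 meets the oxygen O4. C2-C6 drops to a single bond, C7-C1 drops to a single bond, C8-O4 drops to a single bond, and C6-C7 rises to a double bond. At the saddle point the reacting atoms C1, C7, C6, C2, C8 and O4 form a ring of six atoms, and the transition state is endo. The product `C=C[C@@H:8]1[CH2:2][C:6]2=[C:7](CCCC2)[CH2:1][O:4]1` holds a new six-membered ring with one oxygen, fused to the carbocycle along the double bond C6-C7. C8 now bears hydrogen, the vinyl group, O4 and C2, and it is a stereocentre drawn in one configuration; C1 and C2 are ring methylene groups. Gas phase, electronic energies, barriers from the separated molecules; the geometries come from B3LYP-D3(BJ)/def2-SVP. This step's barrier reads 25.1 kcal/mol at M06-2X/def2-TZVP and 25.5 kcal/mol at ωB97M-V/def2-TZVP, a move by +0.4 kcal/mol. In its class, 638 steps computed alike, the same change comes to -0.2 kcal/mol in the median and to between -1.2 kcal/mol and +0.8 kcal/mol in eight of ten: this step lies inside that span. A small median move, -0.2 kcal/mol: on a next step of this class computed alike allow for 1.0 kcal/mol around the barrier at M06-2X/def2-TZVP with the median added: so near the sum came to the barrier at ωB97M-V/def2-TZVP in eight of ten or more of these steps. Tried on this step: 24.9 kcal/mol expected, 25.5 kcal/mol found at ωB97M-V/def2-TZVP: off by 0.6 kcal/mol, inside the allowance.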